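Start with what you can read off the drawing. The diene `CC/[CH:8]=[CH:6]/[CH:5]=[CH2:9]` carries an ethyl group on C8, one end of its four-carbon chain, while the other end, C9, is a plain methylene end. Between them sit C6 and C5, each with one hydrogen. The dienophile `O=C1NC(=O)[CH:1]=[CH:2]1` holds its double bond, C2-C1, inside a five-membered ring. What sits next to C2 and C1? A carbonyl group on each, and the two carbonyl groups are linked through the ring nitrogen. You can see that C1 and C2 are drawn alike, whereas the two ends of the diene are drawn unlike.

Now put the two molecules together, as in `CC/[CH:8]=[CH:6]/[CH:5]=[CH2:9].O=C1NC(=O)[CH:1]=[CH:2]1>>CC[C@@H:8]1[CH:6]=[CH:5][CH2:9][C@@H:2]2C(=O)NC(=O)[C@H:1]12`. What has to change? C9 meets C2 and C8 meets C1: C9-C2 forms and C8-C1 forms, two new bonds that close a six-membered ring. C5-C6 rises to a double bond. C9-C5 drops to a single bond, C6-C8 drops to a single bond, and C2-C1 drops to a single bond. The new ring shares C2 and C1 with the old five-membered ring, and the ethyl group now stands on C8, next to C1.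

Where, then, is the fork, when both paths make these same bonds? It lies in a name, endo or exo. On the endo path the rest of the dienophile's ring, the ring that holds C2 and C1, points towards the diene's two inner carbons, C5 and C6; on the exo path it points away from them. The endo path leads to `CC[C@@H:8]1[CH:6]=[CH:5][CH2:9][C@@H:2]2C(=O)NC(=O)[C@@H:1]21`, the exo path to `CC[C@H:8]1[CH:6]=[CH:5][CH2:9][C@@H:2]2C(=O)NC(=O)[C@H:1]12`. These two products are stereoisomers that differ at the carbon holding the ethyl group, C8.

Three things are open. How far have the bonds come at each transition state? How high is each barrier? And what sets the two transition states apart?

Start with the bonds. In both transition states the reacting atoms form a ring of six atoms. A word on the measure: bond orders are Wiberg bond orders in the IAO basis, at B3LYP-D3(BJ)/def2-SVP. Where on each path does the saddle point stand? The transition state is early in both paths.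

Now the heights. Unless something else is named, an energy here is an electronic energy at ωB97M-V/def2-TZVP on geometries from B3LYP-D3(BJ)/def2-SVP in the gas phase and a barrier is counted from the separated molecules. How high is the barrier on each path? From the exo path to the endo path the barrier in electronic energy above the separated molecules at ωB97M-V/def2-TZVP//B3LYP-D3(BJ)/def2-SVP in the gas phase goes down by 2.3 kcal/mol, from 13.1 kcal/mol to 10.8 kcal/mol. For the verdict, the endo path is favoured over the exo path, of the paths computed.

What sets the two transition states apart? Put the forming bonds C9-C2 and C8-C1 of one path beside those of the other. The two paths are about the same in the mean share of their change in bond order that the two forming bonds have made, the share of its change in bond order that C9-C2 has made, the share of its change in bond order that C8-C1 has made and the synchronicity, all at the transition state. What about the two products, each relaxed and on its own? The reaction energy in electronic energy between the separate, relaxed molecules of the two sides at ωB97M-V/def2-TZVP//B3LYP-D3(BJ)/def2-SVP in the gas phase on the exo path, -47.5 kcal/mol, and that on the endo path, -48.3 kcal/mol, are about the same. One last question: how do the two barriers look on the level used for the geometries? The barrier in electronic energy above the separated molecules at B3LYP-D3(BJ)/def2-SVP in the gas phase on the endo path, 3.6 kcal/mol, is lower than that on the exo path, 6.2 kcal/mol.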